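`C/[CH:4]=[CH:6]/C.CC(C)[C:2](=[O:10])[O:1][OH:9]`

Let us begin with what stays the same on the board: in both reactions the alkene `C/C=C/C` meets a carbonyl carbon C2 that carries O10 and the chain O1, O9, H9. We write one member out in full, the isopropyl one: `C/[CH:4]=[CH:6]/C.CC(C)[C:2](=[O:10])[O:1][OH:9]>>C[C@@H:4]1[C@@H:6](C)[O:9]1.CC(C)[C:2]([OH:10])=[O:1]`. Reading across, C4-O9 and C6-O9 form, and a three-membered ring closes. O9-O1 and O9-H9 break, H9-O10 forms, C4-C6 and C2-O10 drop to single bonds and O1-C2 rises to a double bond.

The one change is the group on C2: isopropyl here, 4-chlorophenyl in `[O:10]=[C:2]([O:1][OH:9])c1ccc(Cl)cc1`. That group stands on an atom with no bond forming or breaking on it, directly next to O1 and O10, and two bonds away from O9. What does the change do to the barrier? And what happens at the reacting bonds, on the side of C2 and on the alkene side? For the energies, unless something else is named, an energy here is an electronic energy at ωB97M-V/def2-TZVP on geometries from B3LYP-D3(BJ)/def2-SVP in the gas phase and a barrier is counted from the separated molecules. Going from the 4-chlorophenyl member to the isopropyl member raises the barrier in electronic energy above the separated molecules at ωB97M-V/def2-TZVP//B3LYP-D3(BJ)/def2-SVP in the gas phase by 2.0 kcal/mol, from 19.5 kcal/mol to 21.5 kcal/mol.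

Now the two transition states, and we start beside C2, with O9-O1. Charges are IAO charges and bond orders are Wiberg bond orders in the IAO basis, at B3LYP-D3(BJ)/def2-SVP. Against the bond that H9 leaves, O9-O1 is further along than O9-H9 at the transition state of the 4-chlorophenyl member, and O9-O1 is further along than O9-H9 at the transition state of the isopropyl member. Against the bond that H9 makes, at the transition state of the 4-chlorophenyl member, H9-O10 is less advanced than O9-O1, and O9-O1 is further along than H9-O10 at the transition state of the isopropyl member.

H9 travels from O9 to O10, so how long are its two bonds? O9-H9 at the transition state of the 4-chlorophenyl member, 1.01 Å, is shorter than H9-O10, 1.64 Å, and O9-H9 at the transition state of the isopropyl member, 1.01 Å, is shorter than H9-O10, 1.62 Å.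

On the alkene side, how evenly does O9 reach the two carbons? C4-O9 and C6-O9 are about equally far along at the transition state of the 4-chlorophenyl member, and C4-O9 and C6-O9 are about equally far along at the transition state of the isopropyl member. In distances, C4-O9 at the transition state of the 4-chlorophenyl member, 2.09 Å, is shorter than C6-O9, 2.13 Å, and C4-O9 at the transition state of the isopropyl member, 2.08 Å, and C6-O9, 2.11 Å, are about the same. Setting the alkene side beside the new bond to H9, at the transition state of the 4-chlorophenyl member, C4-O9 is further along than H9-O10, and C4-O9 is further along than H9-O10 at the transition state of the isopropyl member.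

Now we put the two structures next to each other: the two members are about the same in the C4-O9 distance, the C6-O9 distance, the H9-O10 distance, the O9-H9 distance, the O9-O1 distance, the charge on C4, the charge on C6, the charge on O9, the charge on H9, the charge on O1 and the charge on O10, all at the transition state. Where on the path do they stand? The transition state is early in both members. And where does the step end? The reaction energy in electronic energy between the separate, relaxed molecules of the two sides at ωB97M-V/def2-TZVP//B3LYP-D3(BJ)/def2-SVP in the gas phase for the isopropyl member, -51.8 kcal/mol, is higher than that for the 4-chlorophenyl member, -53.2 kcal/mol.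

Finally, for the energies of the geometry calculations themselves, the barrier in electronic energy above the separated molecules at B3LYP-D3(BJ)/def2-SVP in the gas phase for the isopropyl member, 10.2 kcal/mol, is higher than that for the 4-chlorophenyl member, 9.1 kcal/mol.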